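Start at the reactant end of the path, with every bond still as drawn: `CO[C:5]1=[C:9](C)[C@H:3]2[C:6](=O)[O:8][C@@H:1]1[C:10](C(F)(F)F)=[CH:11]2>>O=[C:6]=[O:8].CO[c:5]1[cH:1][c:10](C(F)(F)F)[cH:11][cH:3][c:9]1C`. As drawn, from left to right, this step is a retro-Diels-Alder loss of carbon dioxide from the bicyclic adduct of a 2-pyrone and an alkyne.

Notes on the reactant first. `CO[C:5]1=[C:9](C)[C@@H:3]2[CH:11]=[C:10](C(F)(F)F)[C@H:1]1[O:8][C:6]2=O` is a bridged lactone with two bridgehead carbons, C1 and C3, each carrying one hydrogen. Three bridges of two atoms each run between them, and any two of the bridges close a six-membered ring through the bridgeheads.

Bridge one is C5 and C9, joined by a double bond. C5 is attached to C1 and carries the methoxy group; C9 is attached to C3 and carries a methyl group.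

Bridge two is C10 and C11, also joined by a double bond. C10 is attached to C1 and carries the trifluoromethyl group; C11 is attached to C3 and carries a hydrogen.

Bridge three is the lactone unit. C6 is the carbonyl carbon, attached to C3, and O8 is the ring oxygen, attached to C1.

Keep the surroundings of the two bridgeheads straight. C1 holds O8, with the methoxy-bearing C5 and the trifluoromethyl-bearing C10 as its carbon neighbours. C3 holds C6, with the methyl-bearing C9 and the hydrogen-bearing C11 as its carbon neighbours.

Now the bonds. Two bonds break: C3-C6 and C1-O8. These are exactly the two links that tie bridge three to the rest of the bicycle, and no new bond forms between atoms that were apart.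

Bridge three leaves as `O=[C:6]=[O:8]`. In that fragment, O8-C6 rises to a double bond, next to the carbonyl that C6 already has.

The six carbons left behind make up the benzene ring of `CO[c:5]1[cH:1][c:10](C(F)(F)F)[cH:11][cH:3][c:9]1C`. Going round it, the order is C5, C1, C10, C11, C3, C9. C3-C11, C3-C9, C10-C1 and C1-C5 gain double-bond character, while C9-C5 and C11-C10 lose double-bond character. The methoxy group stays on C5, the methyl group on C9 and the trifluoromethyl group on C10. C1, C3 and C11 each keep their hydrogen. In the product, C9 and C10 stand opposite each other across the ring.

At B3LYP-D3(BJ)/def2-SVP in the gas phase: electronic energies, counted from the minimum at the reactant end of the path; a bond's progress is the share made of its change in Wiberg bond order between the path's two ends. 15.6 kcal/mol is the barrier, -54.7 kcal/mol the reaction energy. At the saddle point C3-C6 measures 1.73 Å (bond order 0.67) and C1-O8 measures 1.91 Å (bond order 0.46). The 372 steps of its class, computed alike, have a median of 39% for how far the two breaking bonds have come at the saddle point, and eight of ten lie between 36% and 41%; here it is 38% on the mean: this step lies inside that span. Cut in two at their median reaction energy, -53.4 kcal/mol, these steps stand so: the more downhill half has its saddle points at a median of 39%, the other half at 39%: within a point of each other: in this class the two halves do not part; this step is of the more downhill half. Beside two other classes computed alike, from the most downhill on, each with its median reaction energy and the median of how far the bonds have come at its saddle points: this step's own class, 372 steps: -53.4 kcal/mol, 39%; 337 steps of the kind a retro-Diels-Alder loss of dinitrogen from a 3,6-dihydropyridazine to a diene: -31.5 kcal/mol, 39%; 110 steps of the kind a Chugaev elimination: +5.0 kcal/mol, 46%. In 0 of every 100 steps of this step's class the bond that stands in C3-C6's place is further along at the saddle point than the one in C1-O8's, in 83 the other way round; in 17 the two are level or no call can be made; in this step C1-O8 is the further along. In this step's class the bonds have come within 3 points of the class's median in eight of ten or more of the steps: so much to allow for on a next step of the class.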